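`C/[CH:7]=[CH:4]/[CH:6]=[CH:5]/Cl.FC[CH:8]=[O:3]`

Both reactions start from the same chlorinated diene, `C/[CH:7]=[CH:4]/[CH:6]=[CH:5]/Cl`: a chain of four carbons, C7, C4, C6 and C5, with a methyl group on C7 and a chlorine atom on C5. Both partners are aldehydes, and in each the reacting atoms are the carbonyl carbon C8 and its oxygen O3. The reaction as drawn for the fluoro member is `C/[CH:7]=[CH:4]/[CH:6]=[CH:5]/Cl.FC[CH:8]=[O:3]>>C[C@@H:7]1[CH:4]=[CH:6][C@H:5](Cl)[O:3][C@H:8]1CF`. The bond changes as drawn are common to both reactions. C7-C8 forms, C5-O3 forms, and a ring closes through C7, C4, C6, C5, O3 and C8. C4-C6 rises to a double bond, while C7-C4, C6-C5 and C8-O3 each drop to a single bond.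

What differs? The fluoro member has the aldehyde `FC[CH:8]=[O:3]`, and the 2-furyl member has `c1coc(C[CH:8]=[O:3])c1`. The changed group stands on the carbon next to C8, and that carbon neither gains nor loses a bond. The group therefore touches no reacting atom directly, and a careful reader has to ask what it can reach from there. Does the barrier respond at all? Does the bond forming at C8 respond, or the bond forming at the far end of the ring?

The barrier comes first, and a barrier needs a stated convention: what follows is electronic energy at ωB97M-V/def2-TZVP on geometries from B3LYP-D3(BJ)/def2-SVP in the gas phase, with each barrier counted from the separated molecules, wherever nothing else is named. On that footing, from the fluoro member to the 2-furyl member the barrier in electronic energy above the separated molecules at ωB97M-V/def2-TZVP//B3LYP-D3(BJ)/def2-SVP in the gas phase goes down by 1.6 kcal/mol, from 25.7 kcal/mol to 24.1 kcal/mol.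

A gap between two barriers does not yet say where along the path it arises, so the two transition states have to be inspected. In each member the reacting atoms form a ring of six atoms, and the shape is exo. Before any talk of progress, by bond order is meant the Wiberg bond order in the IAO basis, at B3LYP-D3(BJ)/def2-SVP. Where does the saddle point stand on the path? In the calculation, the transition state is central in both members.

Next comes C7-C8, the new bond nearest the changed group, then C5-O3 at the far end, then the evenness of the whole change. Set side by side, the two members are about the same in the C7-C8 distance, the C5-O3 distance, the mean share of their change in bond order that the two forming bonds have made and the synchronicity, all at the transition state.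

Where does the step end? The drawn products differ only in the changed group, and the energies still have to be checked. The calculation has it that the reaction energy in electronic energy between the separate, relaxed molecules of the two sides at ωB97M-V/def2-TZVP//B3LYP-D3(BJ)/def2-SVP in the gas phase for the fluoro member, -33.3 kcal/mol, and that for the 2-furyl member, -32.9 kcal/mol, are about the same.

One check remains: does the answer hang on the method? The method behind the geometries supplies barriers of its own, and there the barrier in electronic energy above the separated molecules at B3LYP-D3(BJ)/def2-SVP in the gas phase for the fluoro member, 19.3 kcal/mol, and that for the 2-furyl member, 19.0 kcal/mol, are about the same.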